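`Clc1ccc([CH:3]=[N+:6]=[N-:5])cc1.COC(=O)[C:7]#[C:2]C(F)(F)F`

C3-C7 and N5-C2 are the two bonds you have to make in `Clc1ccc([CH:3]=[N+:6]=[N-:5])cc1.COC(=O)[C:7]#[C:2]C(F)(F)F>>COC(=O)[C:7]1=[C:2](C(F)(F)F)[N:5]=[N:6][C@@H:3]1c1ccc(Cl)cc1`. Is anything broken outright? Go through the drawing and you find that no bond disappears: C3-N6 drops to a single bond and C7-C2 drops to a double bond. Look at N5-N6 as well: it is drawn double on both sides of the arrow.

Now take the partners one at a time. On the left you have a diazo compound, `[N-:5]=[N+:6]=[CH:3]c1ccc(Cl)cc1`, whose chain of three atoms runs C3, N6, N5. C3 carries one hydrogen and the chlorine-bearing aryl ring, N6 bears the formal plus charge, and N5 bears the formal minus charge. Its partner is an alkyne, `COC(=O)[C:7]#[C:2]C(F)(F)F`, with the ester group on C7 and the trifluoromethyl group on C2.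

Which end of the chain goes to which alkyne carbon? The product tells you: `COC(=O)[C:7]1=[C:2](C(F)(F)F)[N:5]=[N:6][C@@H:3]1c1ccc(Cl)cc1`. C3 is bonded to C7, the carbon with the ester group, and N5 is bonded to C2, the carbon with the trifluoromethyl group. Walk around the product ring and you meet C7, C2, N5, N6 and C3, so that ring has five atoms as drawn. C3 now has four single bonds, to its hydrogen, its aryl ring, N6 and C7, and it is drawn as a stereocentre. The formal charges have gone.

And the saddle point between these structures? C3-C7 and N5-C2 form in the same step, and at the transition state the reacting atoms form a ring of five atoms. How high is that pass?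

Each number in a solvent rests on single points at the gas-phase geometries, in electronic energy at B3LYP-D3(BJ)/def2-SVP, and is set against the gas phase; the barrier is counted from the complex of the two partners; up to 0.5 kcal/mol counts as about the same. For this step the calculation finds a barrier of 12.9 kcal/mol in the gas phase. The conductor-like model lowers the barrier by 1.0 kcal/mol in acetonitrile and lowers it by 0.5 kcal/mol in toluene: the second counts as about the same as in the gas phase. SMD lowers the barrier by 0.9 kcal/mol in acetonitrile and lowers it by 0.5 kcal/mol in toluene: the second counts as about the same as in the gas phase. Which of the two continuum models is used, the conductor-like one or SMD, moves the barrier by no more than 0.5 kcal/mol for either solvent. By charge is meant the IAO charge. The labelled atoms are the diazo carbon C3, the diazo nitrogens N6 and N5, and the alkyne carbons C7 and C2, and at them C3-C7 and N5-C2 form, C3-N6 drops to a single bond and C7-C2 drops to a double bond. The labelled atoms bear 0.15 e less charge, whatever its sign, at the transition state than at the reactant end of the path. Of every 100 steps computed alike whose labelled atoms bear over 0.10 e less charge, signs aside, at the transition state, acetonitrile in the conductor-like model lowers the barrier in 31, leaves it about the same in 36 and raises it in 33: this step is one of the 31 with the lower barrier; in SMD acetonitrile lowers this step's barrier.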